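Let us look at who sits where in `c1ccc([N-:5][N+:4]#[CH:9])cc1.C1CC1[CH:2]=[CH2:8]>>c1ccc([N:5]2[N:4]=[CH:9][CH2:8][C@@H:2]2C2CC2)cc1`: the phenyl group is on N5, N4 stands next to it, C9 at the other end carries one hydrogen, and the cyclopropyl ring is on C2, beside the methylene end C8. C9-C8 and N5-C2 are the two bonds that form, closing a five-membered ring, and C8-C2 drops to a single bond while N4-C9 drops from a triple to a double bond.

The step drawn here, read from left to right, is a 1,3-dipolar cycloaddition of a nitrile imine to an alkene.

What should we expect before any energy goes on the board? From the structures alone, the forecaster judged that the cyclopropyl group would act as a small alkyl group. It reasoned that a dipole with no substituent on carbon would be very reactive toward such a simple terminal alkene. The nitrile imine should also be high in energy, and the forecaster reasoned that two new bonds bought with two pi bonds would give a large driving force.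

Now we fix our terms: what follows is electronic energy at ωB97M-V/def2-TZVP on geometries from B3LYP-D3(BJ)/def2-SVP in the gas phase, with each barrier counted from the separated molecules, wherever nothing else is named. The calculation places the saddle point at a barrier of 6.1 kcal/mol in electronic energy above the separated molecules at ωB97M-V/def2-TZVP//B3LYP-D3(BJ)/def2-SVP in the gas phase. The blind forecast of 11.0 kcal/mol for the barrier in electronic energy above the separated molecules at ωB97M-V/def2-TZVP//B3LYP-D3(BJ)/def2-SVP in the gas phase turned out 4.9 kcal/mol too high.

Let us walk through the kinds of energy, one at a time. Adding the vibrational ground state, we write down a barrier of 7.0 kcal/mol in electronic energy with zero-point energy above the separated molecules at ωB97M-V/def2-TZVP//B3LYP-D3(BJ)/def2-SVP in the gas phase. Enthalpy comes next, with a barrier of 6.7 kcal/mol in enthalpy above the separated molecules at ωB97M-V/def2-TZVP//B3LYP-D3(BJ)/def2-SVP in the gas phase. The free energy of activation is the free-energy difference between the saddle point and the starting state, the quantity that enters a rate. Its harmonic form gives a barrier of 18.5 kcal/mol in free energy (harmonic, 1 atm) above the separated molecules at ωB97M-V/def2-TZVP//B3LYP-D3(BJ)/def2-SVP in the gas phase. With the Grimme treatment of the low modes we have a barrier of 20.0 kcal/mol in free energy (low modes after Grimme, 1 atm) above the separated molecules at ωB97M-V/def2-TZVP//B3LYP-D3(BJ)/def2-SVP in the gas phase. Changing the standard state, we arrive at a barrier of 16.6 kcal/mol in free energy (harmonic, 1 M) above the separated molecules at ωB97M-V/def2-TZVP//B3LYP-D3(BJ)/def2-SVP in the gas phase. The Grimme counterpart there is a barrier of 18.1 kcal/mol in free energy (low modes after Grimme, 1 M) above the separated molecules at ωB97M-V/def2-TZVP//B3LYP-D3(BJ)/def2-SVP in the gas phase.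

Where does the count begin? Up to now we have started from the separated molecules, yet the two partners also form a complex. From that complex the calculation has a barrier of 11.4 kcal/mol in electronic energy above the complex of the two partners at ωB97M-V/def2-TZVP//B3LYP-D3(BJ)/def2-SVP in the gas phase. The free-energy count from the same complex gives a barrier of 13.0 kcal/mol in free energy (harmonic, 1 M) above the complex of the two partners at ωB97M-V/def2-TZVP//B3LYP-D3(BJ)/def2-SVP in the gas phase. Counted from the complex of the two partners the barrier in electronic energy at B3LYP-D3(BJ)/def2-SVP in the gas phase is 6.4 kcal/mol higher than counted from the separated molecules. Keep basis-set superposition in mind: with a double-zeta basis, partners that sit close use each other's basis functions, so the complex and the saddle point both come out a few kcal/mol too low relative to the separated molecules.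

Finally, where does the step lead? The step delivers a reaction energy that comes to -69.0 kcal/mol in electronic energy between the separate, relaxed molecules of the two sides at ωB97M-V/def2-TZVP//B3LYP-D3(BJ)/def2-SVP in the gas phase. The blind forecast of -52.0 kcal/mol for the reaction energy in electronic energy between the separate, relaxed molecules of the two sides at ωB97M-V/def2-TZVP//B3LYP-D3(BJ)/def2-SVP in the gas phase turned out 17.0 kcal/mol too high. The path shows a reaction energy that comes to -63.2 kcal/mol in electronic energy between the minima at the two ends of the path at ωB97M-V/def2-TZVP//B3LYP-D3(BJ)/def2-SVP in the gas phase. We also note a reaction energy that comes to -57.5 kcal/mol in electronic energy between the minima at the two ends of the path at B3LYP-D3(BJ)/def2-SVP in the gas phase.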